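Bonds to make and break in `O=[S@@:8](c1ccccc1F)[O:9][CH2:7][C:2]#[CH:4]>>O=[S@:8](c1ccccc1F)([CH:4]=[C:2]=[CH2:7])=[O:9]`: C4-S8 is the new bond on the product side, and C7-O9 is gone from it.

As drawn, from left to right, this step is a [2,3] rearrangement of a propargyl sulfinate to an allenyl sulfone.

On the left sits the propargyl sulfinate. S8 carries three groups as drawn: an unlabelled oxygen double-bonded to it, a benzene ring, and O9 by a single bond. That ring has its fluorine on the carbon next to the one bonded to S8. O9 links on to C7, a methylene carbon, and C7 is joined by a single bond to C2. C2 and C4 share the triple bond, and C4 is the terminal alkyne carbon, with one hydrogen on it.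

On the right sits the allenyl sulfone. S8 bears four partners here: two double-bonded oxygens, O9 and the unlabelled one, then the benzene ring and C4. C4, with its hydrogen, is double-bonded to C2, and C2 is double-bonded to C7, now a terminal methylene. The atoms S8, O9, C7, C2 and C4 make up the ring of five atoms at the transition state.

Electronic energies in the gas phase are used throughout; the geometries come from B3LYP-D3(BJ)/def2-SVP and stay the same at both levels; a reaction energy is the difference between the reactant and the product, each at its lowest located minimum.

This step's reaction energy reads -8.1 kcal/mol at M06-2X/def2-TZVP and -11.2 kcal/mol at ωB97M-V/def2-TZVP; the shift is -3.1 kcal/mol.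

For this class (78 counted steps), the same change of level shifts the reaction energy by -3.1 kcal/mol in the median, by -3.6 kcal/mol to -2.5 kcal/mol in eight of ten; among those counted, this step lies inside that span.

With a further step of this class in hand, take 3.1 kcal/mol off its reaction energy at M06-2X/def2-TZVP to estimate the one at ωB97M-V/def2-TZVP, usually to within 0.6 kcal/mol, as far as that span reaches from the median; what the margin covers is the shift's spread among the counted steps, not the error of either level.

Worked on this step, -8.1 kcal/mol less 3.1 kcal/mol makes -11.2 kcal/mol: the value at ωB97M-V/def2-TZVP, to the tenth.

How often such an estimate holds was counted on some computed cases of the class; for further cases it may hold less often.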